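On the alcohol side, `COC(OC)[CH2:7][OH:4]` has C7 as a methylene carbon: it bears H7, a second hydrogen with no label, and the hydroxyl oxygen O4, which carries H4, and its fourth bond runs to a carbon with two methoxy groups and one hydrogen. On the carbonyl side, `CC(C)[CH:2]=[O:8]` has C2 doubly bonded to O8, with one hydrogen of its own and an isopropyl group as its carbon neighbour. The whole step is drawn as `COC(OC)[CH2:7][OH:4].CC(C)[CH:2]=[O:8]>>COC(OC)[CH:7]=[O:4].CC(C)[CH2:2][OH:8]`. The step drawn here, read from left to right, is an uncatalysed transfer of two hydrogens from an alcohol to a carbonyl group.

The two hydrogens that pass between the molecules are held differently in the reactants: H7 is bonded to carbon, at C7, and H4 is bonded to oxygen, at O4. H7-C7 breaks and H7-C2 forms, so H7 passes from carbon to carbon. O4-H4 breaks and H4-O8 forms, so H4 passes from oxygen to oxygen. C7-O4 rises to a double bond, and C2-O8 drops to a single bond. The methoxy groups and the isopropyl group have no bond among those that change, and the unnamed hydrogen stays on C7. No new bond joins a carbon or oxygen of one molecule to a carbon or oxygen of the other, so two separate molecules stand on each side of the arrow. They are `COC([CH:7]=[O:4])OC`, now an aldehyde at C7, and `CC(C)[CH2:2][OH:8]`, now a primary alcohol with C2 as its methylene carbon.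

The geometries come from B3LYP-D3(BJ)/def2-SVP; the barriers, electronic energies in the gas phase, count from the separated molecules. From B3LYP-D3(BJ)/def2-SVP to B3LYP-D3(BJ)/def2-TZVP this step's barrier goes from 20.6 kcal/mol to 25.3 kcal/mol: by +4.7 kcal/mol. Over 51 steps of the class, computed alike, that change has a median of +5.4 kcal/mol; its middle eight tenths run from +4.7 kcal/mol to +6.1 kcal/mol: this step lies at the lower edge of that span. Add the class's median to a barrier at B3LYP-D3(BJ)/def2-SVP: in eight of ten or more of these steps the sum lay within 0.7 kcal/mol of the barrier at B3LYP-D3(BJ)/def2-TZVP; on a next step of the class allow for as much. On this step itself 20.6 kcal/mol with the median added gives 26.0 kcal/mol, 0.7 kcal/mol from the 25.3 kcal/mol at B3LYP-D3(BJ)/def2-TZVP: within that allowance; with nothing added the two barriers lie 4.7 kcal/mol apart; this step is itself among the 51 steps counted.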